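Which way round does the three-atom partner add to the alkene, and how high is the barrier each way?

I start with the structures. One partner is `[CH:8]#[N+:4][CH2-:2]`. It has two carbon ends, C8 and C2, with N4 between them. C2 is the methylene end and carries the formal negative charge. N4 carries the formal positive charge. The other partner is `C[C:1](C(F)(F)F)=[CH2:3]`. Its double bond joins C1 and C3. C1 carries the methyl group and the trifluoromethyl group. C3 is a plain methylene end.

Two ends meet two ends. That is the fork. On path 2, C8-C1 forms and C2-C3 forms, which gives `C[C@:1]1(C(F)(F)F)[CH:8]=[N:4][CH2:2][CH2:3]1`. On path 1, C8-C3 forms and C2-C1 forms, which gives `C[C@@]1(C(F)(F)F)CC=NC1`. Both products are five-membered rings with one carbon-nitrogen double bond. In both, the alkene double bond drops to a single bond, and the C8-N4 triple bond drops to a double bond.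

What do I want to know? How long are the new bonds at each saddle point? How far have they come? How high is each barrier from the common zero?

I take path 2 and look at the geometry. The optimised saddle point has C8-C1 at 2.44 Å and C2-C3 at 2.48 Å at the transition state of path 2. To speak of progress I need a measure: by bond order is meant the Wiberg bond order in the IAO basis, at B3LYP-D3(BJ)/def2-SVP. With that measure, on average the two forming bonds stand at 23% of their change in bond order at the transition state of path 2. Which of the two new bonds has come further? In the calculation, C2-C3 and C8-C1 are about equally far along at the transition state of path 2.

Now path 1, same questions. Its saddle point shows C8-C3 at 2.36 Å and C2-C1 at 2.57 Å at the transition state of path 1. As for progress, on average the two forming bonds stand at 24% of their change in bond order.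

Where on the way from reactants to product do these saddle points lie? Computed, the transition state is early in both paths.

Now the energies. The convention comes once: what follows is electronic energy at ωB97M-V/def2-TZVP on geometries from B3LYP-D3(BJ)/def2-SVP in the gas phase wherever nothing else is named, with each barrier counted from the separated molecules. How high are the two barriers? The calculation finds that the barrier in electronic energy above the separated molecules at ωB97M-V/def2-TZVP//B3LYP-D3(BJ)/def2-SVP in the gas phase on path 1, 5.0 kcal/mol, and that on path 2, 5.2 kcal/mol, are about the same. What is the gap? Side by side, the barrier in electronic energy above the separated molecules at ωB97M-V/def2-TZVP//B3LYP-D3(BJ)/def2-SVP in the gas phase of path 2 and that of path 1 lie 0.2 kcal/mol apart, which counts as about the same. Verdict: path 1 and path 2 lie too close to name a winner.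

I go on to what sets the two saddle points apart, one question at a time. Do the two bonds of each path move evenly? By the computed index, the synchronicity at the transition state of path 1, 0.87, is smaller than that at the transition state of path 2, 0.94. Does the mean progress differ? Here the mean share of their change in bond order that the two forming bonds have made at the transition state of path 1, 24%, and that at the transition state of path 2, 23%, are about the same. How do the two lengths compare within path 1? There C8-C3 at the transition state of path 1, 2.36 Å, is shorter than C2-C1, 2.57 Å. What about the product side? For the two rings, the reaction energy in electronic energy between the separate, relaxed molecules of the two sides at ωB97M-V/def2-TZVP//B3LYP-D3(BJ)/def2-SVP in the gas phase on path 2, -76.9 kcal/mol, is higher than that on path 1, -78.5 kcal/mol. One check remains, the barriers at the level of the geometries themselves: the barrier in electronic energy above the separated molecules at B3LYP-D3(BJ)/def2-SVP in the gas phase on path 1, 2.0 kcal/mol, and that on path 2, 2.5 kcal/mol, are about the same.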